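What happens in this step, atom by atom, when I read it from the structures?

Let us begin with the drawing itself: `COC(=O)[N-:2]/[N+:7](C)=[N:5]/C.c1coc([C:4]#[CH:8])n1>>COC(=O)[N:2]1[N:7](C)[N:5](C)[CH:8]=[C:4]1c1ncco1`.

As drawn, from left to right, this step is a 1,3-dipolar cycloaddition of an azimine to an alkyne.

Look at what sits on the reacting atoms of the azimine. N2, at one end of its chain of three nitrogens, carries the formal negative charge and a methoxycarbonyl group, with the carbonyl carbon bonded straight to it. N7, in the middle, carries the formal positive charge and a methyl group. N5, at the other end, carries a methyl group of its own and is double-bonded to N7.

Now the alkyne. C4 is the inner carbon of the triple bond, and it bears an oxazole ring, joined through the ring carbon that lies between the oxygen and the nitrogen of that ring. C8 is the outer carbon and bears one hydrogen.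

Next, pair the ends. N5 meets C8, and the new bond N5-C8 forms. N2 meets C4, and the new bond N2-C4 forms. N5-N7 drops to a single bond. C8-C4, a triple bond in the alkyne, is a double bond in the product. The drawn product is a five-membered ring of the atoms N2, N7, N5, C8 and C4, and it carries no formal charges.

Every barrier is taken from the separated molecules; every structure stays as optimised in the gas phase; a solvent model changes the energy alone; the level is B3LYP-D3(BJ)/def2-SVP throughout, and the kind of energy is electronic.

This step's barrier stands at 6.8 kcal/mol in a conductor-like polarizable continuum model of acetonitrile and at 5.4 kcal/mol in the SMD (solvation model based on density) continuum model of acetonitrile: a change of -1.4 kcal/mol.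

Taking the 418 counted steps of the class together, the shifts centre on a median of -1.0 kcal/mol, with eight of ten inside -1.5 kcal/mol to -0.5 kcal/mol; this step, itself counted, lies within that span.

If a further step of this class is in question, take 1.0 kcal/mol off the value in the conductor-like model of acetonitrile, and the result estimates that step's barrier in the SMD model of acetonitrile; the margin that goes with the estimate is 0.5 kcal/mol, the farthest that the span runs from its median; what the margin covers is the shift's spread among the counted steps, not a model's error.

Carried out on this step, the rule gives 6.8 kcal/mol less 1.0 kcal/mol, that is 5.8 kcal/mol, beside 5.4 kcal/mol computed in the SMD model of acetonitrile, and that leaves 0.4 kcal/mol, inside the margin; had nothing been taken off, 1.4 kcal/mol would lie between the two.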